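The groups around the reacting atoms can be read directly from the drawing, `CCC(=O)c1ccc[c:9]([O:4][C:5](SC)=[S:3])c1>>CCC(=O)c1ccc[c:9]([S:3][C:5](SC)=[O:4])c1`. On the left, C9, a carbon of the benzene ring, carries O4, and O4 is bonded to C5. This carbon also carries S3 through a double bond, along with a methylthio group. On the right, C9 carries S3, while C5 is doubly bonded to O4 and keeps the methylthio group. A propanoyl group stands on the same ring, with one ring carbon between its point of attachment and C9, and it is drawn alike on both sides. Only C5 lies between O4 and S3, so the aryl group moves between two atoms attached to the same carbon. C9-S3 forms and C9-O4 breaks; O4-C5 rises to a double bond and C5-S3 drops to a single bond.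

The step drawn here, read from left to right, is a 1,3 shift of an aryl group from oxygen to sulfur in O-aryl thiono compounds.

How high is the saddle point between these two structures? How far does that figure differ from one level of theory to another, and what reaction energy belongs to each level? The discussion is confined to this one saddle point and the levels named here; which level is right remains an open matter.

The level is B3LYP-D3(BJ)/def2-SVP in the gas phase, the energies are given in electronic energy and a barrier is counted from the reactant at its lowest located minimum, unless something else is named. The saddle point and the minima on both sides were optimised at B3LYP-D3(BJ)/def2-SVP, and each further level below is a single point on those structures. The step faces a 39.9 kcal/mol barrier at B3LYP-D3(BJ)/def2-SVP in the gas phase, in electronic energy, above the reactant at its lowest located minimum. Its two ends are separated by a reaction energy of -13.6 kcal/mol at B3LYP-D3(BJ)/def2-SVP in the gas phase, in electronic energy, between the reactant and the product, each at its lowest located minimum.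

Two of the further levels share a functional and differ in basis set. The first of this pair yields a 44.8 kcal/mol barrier at M06-2X/6-31G(d)//B3LYP-D3(BJ)/def2-SVP in the gas phase, in electronic energy, above the reactant at its lowest located minimum. The same single points give a reaction energy of -12.0 kcal/mol at M06-2X/6-31G(d)//B3LYP-D3(BJ)/def2-SVP in the gas phase, in electronic energy, between the reactant and the product, each at its lowest located minimum. Set against B3LYP-D3(BJ)/def2-SVP, M06-2X/6-31G(d)//B3LYP-D3(BJ)/def2-SVP raises the barrier, counted from the reactant at its lowest located minimum, by 4.9 kcal/mol; both barriers are in electronic energy in the gas phase.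

The second of the pair yields a 43.0 kcal/mol barrier at M06-2X/6-311+G(d,p)//B3LYP-D3(BJ)/def2-SVP in the gas phase, in electronic energy, above the reactant at its lowest located minimum. Its single points give a reaction energy of -13.8 kcal/mol at M06-2X/6-311+G(d,p)//B3LYP-D3(BJ)/def2-SVP in the gas phase, in electronic energy, between the reactant and the product, each at its lowest located minimum. Set against B3LYP-D3(BJ)/def2-SVP, M06-2X/6-311+G(d,p)//B3LYP-D3(BJ)/def2-SVP raises the barrier, counted from the reactant at its lowest located minimum, by 3.1 kcal/mol; both barriers are in electronic energy in the gas phase.

Two further levels remain. The first of them assigns the step a 44.0 kcal/mol barrier at ωB97X-D/def2-SVP//B3LYP-D3(BJ)/def2-SVP in the gas phase, in electronic energy, above the reactant at its lowest located minimum. Its single points give a reaction energy of -13.6 kcal/mol at ωB97X-D/def2-SVP//B3LYP-D3(BJ)/def2-SVP in the gas phase, in electronic energy, between the reactant and the product, each at its lowest located minimum. Set against B3LYP-D3(BJ)/def2-SVP, ωB97X-D/def2-SVP//B3LYP-D3(BJ)/def2-SVP raises the barrier, counted from the reactant at its lowest located minimum, by 4.1 kcal/mol; both barriers are in electronic energy in the gas phase.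

The last level assigns the step a 41.1 kcal/mol barrier at ωB97M-V/def2-TZVP//B3LYP-D3(BJ)/def2-SVP in the gas phase, in electronic energy, above the reactant at its lowest located minimum. Its single points give a reaction energy of -15.2 kcal/mol at ωB97M-V/def2-TZVP//B3LYP-D3(BJ)/def2-SVP in the gas phase, in electronic energy, between the reactant and the product, each at its lowest located minimum. Set against B3LYP-D3(BJ)/def2-SVP, ωB97M-V/def2-TZVP//B3LYP-D3(BJ)/def2-SVP raises the barrier, counted from the reactant at its lowest located minimum, by 1.2 kcal/mol; both barriers are in electronic energy in the gas phase.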